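Question: for the ring opening `C[C:7]1(C)[C:4](N)(N)[N:9]=[C:8]1N>>C[C:7](C)=[C:8](N)[N:9]=[C:4](N)N`, how high is the barrier, how long is the breaking bond at the saddle point, and where between the two sides does the transition state stand?

The forecaster could see the two drawn structures, the list of changing bonds, the level and the medium. It could see no number of the calculation. The reactant `C[C:7]1(C)[C:8](N)=[N:9][C:4]1(N)N` is a ring of four atoms: C7, C4, N9 and C8. C7 bears two methyl groups, C4 bears two amino groups, and C8 bears one amino group and is doubly bonded to N9. The product `C[C:7](C)=[C:8](N)[N:9]=[C:4](N)N` is an open chain. Between the two drawings C4-C7 breaks. C8-C7 rises to a double bond, C8-N9 drops to a single bond, and C4-N9 rises to a double bond. The four reacting atoms are the four ring atoms themselves.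

The forecaster pictured a thermal opening of the small ring in which one sigma bond is given up and the pi bonds shift around it. It reasoned that the two amino groups on the breaking carbon would feed their lone pairs into the developing pi system, and that this would stabilise the transition state against the reactant. It thought the open chain should be a comfortable product, with a tetrasubstituted alkene and conjugation over the whole chain. The forecaster concluded that the opening of the four-membered ring should release much energy. The forecaster inferred that the transition state would look like the reactant, with the breaking bond stretched only moderately. It expected a barrier below that of an unsubstituted ring of this kind, and it guessed an early transition state.

Now the calculation, geometry first. At the saddle point the calculation gives a C4-C7 distance of 2.22 Å at the transition state. A word on the electronic measures: the bond orders are of Wiberg's kind, in the IAO basis and the charges are IAO charges, at B3LYP-D3(BJ)/def2-SVP on the data set's geometries. The four ring bonds at the saddle point show a C4-C7 bond order of 0.37 at the transition state, a C8-C7 bond order of 1.20 and a C8-N9 bond order of 1.44. The fourth shows a C4-N9 bond order of 1.18. On the breaking bond: C4-C7 stands at 59% of its change in bond order. The two carbons that part carry a charge of -0.16 e on C7 and a charge of 0.37 e on C4.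

For the energies a convention is needed: unless something else is named, an energy here is an electronic energy at B3LYP-D3/TZVP in the gas phase, and a barrier is counted from the reactant as the data set optimised it on its own. The saddle point and the energies, at B3LYP-D3/TZVP, come from the RGD1 data set, which assigned the saddle point to this reaction with a trained classifier and reports no path followed from it at a DFT level; ours, on the data set's geometries, are the bond orders and charges, at B3LYP-D3(BJ)/def2-SVP. The data set lists this step in the opposite direction: the side told here as the reactant is the one that it lists as the product, and the barrier told here is counted from the data set's own energies of the saddle point and of that side. For the opening the calculation gives a 25.0 kcal/mol barrier in electronic energy at B3LYP-D3/TZVP in the gas phase (above the reactant as the data set optimised it on its own). Between the two sides it gives a -15.3 kcal/mol reaction energy in electronic energy at B3LYP-D3/TZVP in the gas phase (between the molecules of the two sides, each as the data set optimised it on its own). For the way back, the closing of the ring, it gives a reverse barrier in electronic energy at B3LYP-D3/TZVP in the gas phase (above the product as the data set optimised it on its own) that comes to 40.2 kcal/mol.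

The verdicts come item by item. On the barrier: the blind forecast of 20.0 kcal/mol for the barrier in electronic energy at B3LYP-D3/TZVP in the gas phase (above the reactant as the data set optimised it on its own) came out 5.0 kcal/mol too low. On the length of the breaking bond: the blind forecast of 2.05 Å for C4-C7 at the transition state came out 0.17 Å too short. On the place of the transition state: the blind forecast that the transition state would be early does not hold: this is a central transition state.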